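The groups on the reacting atoms can be read straight off the drawn reaction, `COC[S:2]C.Fc1ccc([C:6](=[O:7])[O:3][OH:8])cc1>>COC[S@@:2](C)=[O:8].Fc1ccc([C:6]([OH:7])=[O:3])cc1`. As drawn, from left to right, this step is an oxidation of a sulfide or thiophene at sulfur by a peracid.

On the left stands `COC[S:2]C`, a small open-chain sulfide. S2 carries two carbon groups: a methyl group and a methoxymethyl group. The methylene carbon of the second group stands between S2 and an ether oxygen, so an oxygen sits one carbon away from the sulfur. This molecule has no ring.

The oxidant is `[O:7]=[C:6]([O:3][OH:8])c1ccc(F)cc1`, a peracid built on a benzene ring with a fluorine para to the carbon that bears the peracid group. That group's carbon, C6, is attached directly to the ring and carries a double-bonded O7 and a single-bonded O3. O3 is joined to O8, and O8 carries H8, so the group ends in a peroxide link capped by a hydrogen.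

Two bonds break in this step: O8-O3 and O8-H8. Two bonds form: S2-O8 and H8-O7. C6-O7 drops to a single bond, and O3-C6 rises to a double bond. The oxygen O8 has left the peracid for the sulfur, and S2 now bears it beside the methyl and methoxymethyl groups, drawn with one defined configuration at sulfur. The other product is the carboxylic acid of the same fluorinated ring, with O3 as its carbonyl oxygen and the former H8 on O7. The fluorine, the ring and the ether oxygen belong to none of the changing bonds.

Counted from the separated molecules: electronic energies, gas phase, geometries from B3LYP-D3(BJ)/def2-SVP throughout. The barrier of this step: 8.7 kcal/mol at B3LYP/def2-SVP; 4.3 kcal/mol at B3LYP-D3(BJ)/def2-SVP; the move, -4.4 kcal/mol. Among the 56 steps of its class computed alike the median move is -3.8 kcal/mol; between -5.6 kcal/mol and -3.2 kcal/mol lie eight of ten: this step lies inside that span. In eight of ten or more of these steps the class's median, added to the barrier at B3LYP/def2-SVP, gave the barrier at B3LYP-D3(BJ)/def2-SVP to within 1.8 kcal/mol: on a next step of the class computed alike allow for that much. On this step itself 8.7 kcal/mol with the median added gives 4.9 kcal/mol, 0.6 kcal/mol from the 4.3 kcal/mol at B3LYP-D3(BJ)/def2-SVP: within that allowance.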